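I need the bonds that have to be made and broken, and I read them off the drawing: `c1ccc([C:2]#[N+:7][CH2-:9])cc1.c1cc(C[C:5]#[CH:3])co1>>c1ccc([C:2]2=[N:7][CH2:9][C:5](Cc3ccoc3)=[CH:3]2)cc1`. C2-C3 forms. C9-C5 forms. No bond on the drawing breaks outright. C3-C5 is a triple bond on the left and a double bond on the right, and so is C2-N7.

Now I check the atoms. C2 carries the phenyl ring and is bonded to N7. N7 carries a formal positive charge. C9 is a methylene end with a formal negative charge. C3 is the terminal alkyne carbon with its hydrogen. C5 carries a methylene linker to a furan ring. In the product, the two new bonds close a ring of five atoms: C2, N7, C9, C5, C3. No formal charge remains there.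

The step drawn here, read from left to right, is a 1,3-dipolar cycloaddition of a nitrile ylide to an alkyne.

I fix the structures next. The saddle point and the minima on both sides were optimised at B3LYP-D3(BJ)/def2-SVP. Every other level here is a single point on those geometries. I have four questions. How high is the barrier at the geometry's own level? What does each other level give for this saddle point? What reaction energy goes with each level? How far does each barrier stand from the value at the geometry's own level?

I need a convention before any energy: unless the sentence names something else, read every energy as electronic energy at B3LYP-D3(BJ)/def2-SVP in the gas phase and every barrier as measured from the separated molecules.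

I begin with the geometry's own level and go one functional after another, one basis set after another. The saddle point stands at a barrier of 6.3 kcal/mol in electronic energy above the separated molecules at B3LYP-D3(BJ)/def2-SVP in the gas phase. Now I swap the basis set and keep the rest. The computed saddle point then has a barrier of 7.8 kcal/mol in electronic energy above the separated molecules at B3LYP-D3(BJ)/def2-TZVP//B3LYP-D3(BJ)/def2-SVP in the gas phase. I change the functional and stay with that basis set. This single point places the saddle point at a barrier of 6.5 kcal/mol in electronic energy above the separated molecules at PBE0-D3(BJ)/def2-TZVP//B3LYP-D3(BJ)/def2-SVP in the gas phase. A third functional comes next, in two basis sets. The first of the pair gives a barrier of 9.0 kcal/mol in electronic energy above the separated molecules at M06-2X/6-311+G(d,p)//B3LYP-D3(BJ)/def2-SVP in the gas phase. The second gives a barrier of 9.6 kcal/mol in electronic energy above the separated molecules at M06-2X/def2-TZVP//B3LYP-D3(BJ)/def2-SVP in the gas phase. One level remains. Its single point brings a barrier of 9.1 kcal/mol in electronic energy above the separated molecules at ωB97M-V/def2-TZVP//B3LYP-D3(BJ)/def2-SVP in the gas phase.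

Now the other end of the path, where the ring stands closed. What lies between the two sides? The calculation arrives at a -95.0 kcal/mol reaction energy in electronic energy between the separate, relaxed molecules of the two sides at B3LYP-D3(BJ)/def2-SVP in the gas phase. With the basis set swapped, I have a -89.0 kcal/mol reaction energy in electronic energy between the separate, relaxed molecules of the two sides at B3LYP-D3(BJ)/def2-TZVP//B3LYP-D3(BJ)/def2-SVP in the gas phase. The next level on my list gives a -101.2 kcal/mol reaction energy in electronic energy between the separate, relaxed molecules of the two sides at PBE0-D3(BJ)/def2-TZVP//B3LYP-D3(BJ)/def2-SVP in the gas phase. The pair that follows starts with a -94.4 kcal/mol reaction energy in electronic energy between the separate, relaxed molecules of the two sides at M06-2X/6-311+G(d,p)//B3LYP-D3(BJ)/def2-SVP in the gas phase. Its second member gives a -92.7 kcal/mol reaction energy in electronic energy between the separate, relaxed molecules of the two sides at M06-2X/def2-TZVP//B3LYP-D3(BJ)/def2-SVP in the gas phase. The remaining level closes the list with a -97.7 kcal/mol reaction energy in electronic energy between the separate, relaxed molecules of the two sides at ωB97M-V/def2-TZVP//B3LYP-D3(BJ)/def2-SVP in the gas phase.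

Back to the saddle point, for the distance of each level from the geometry's own, in the same order. I take the basis set swap to begin with: going from B3LYP-D3(BJ)/def2-SVP to B3LYP-D3(BJ)/def2-TZVP//B3LYP-D3(BJ)/def2-SVP, in electronic energy in the gas phase, raises the barrier, counted from the separated molecules, by 1.5 kcal/mol. Then the next level: going from B3LYP-D3(BJ)/def2-SVP to PBE0-D3(BJ)/def2-TZVP//B3LYP-D3(BJ)/def2-SVP, in electronic energy in the gas phase, moves the barrier, counted from the separated molecules, by 0.2 kcal/mol: the two values count as about the same. Now the pair. For its first member, going from B3LYP-D3(BJ)/def2-SVP to M06-2X/6-311+G(d,p)//B3LYP-D3(BJ)/def2-SVP, in electronic energy in the gas phase, raises the barrier, counted from the separated molecules, by 2.7 kcal/mol. For its second, going from B3LYP-D3(BJ)/def2-SVP to M06-2X/def2-TZVP//B3LYP-D3(BJ)/def2-SVP, in electronic energy in the gas phase, raises the barrier, counted from the separated molecules, by 3.3 kcal/mol. One shift is left on my list: going from B3LYP-D3(BJ)/def2-SVP to ωB97M-V/def2-TZVP//B3LYP-D3(BJ)/def2-SVP, in electronic energy in the gas phase, raises the barrier, counted from the separated molecules, by 2.8 kcal/mol.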